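Let us begin with the drawing, so look at it with me: `CC1(C)[CH:2]=[CH:4][CH:7]=[CH:6]1.C[C:3]#[C:8]C#N>>CC1(C)[C@H:2]2[CH:4]=[CH:7][C@@H:6]1[C:8](C#N)=[C:3]2C`. What sits on or next to the reacting atoms? In the ring on the left, C2 and C6 are both bonded to the ring carbon that carries two methyl groups. Each of them bears one hydrogen, and C4 and C7 between them bear one hydrogen each. On the alkyne, C3 carries a methyl group and C8 carries a cyano group.

Which bonds must form? Read the product and you see two new bonds: C2-C3 forms and C6-C8 forms. In the same step, C4-C7 rises to a double bond, and C2-C4 and C7-C6 each drop to a single bond. C3-C8 is a triple bond on the left and a double bond on the right. The step drawn here, read from left to right, is a Diels-Alder reaction with an alkyne as the dienophile.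

The saddle point and the minima on both sides were optimised at B3LYP-D3(BJ)/def2-SVP, and at the saddle point the reacting atoms form a ring of six atoms. Every other level you meet here is a single point on those geometries. So what are the open questions? How high is the barrier at each level, and how far apart do the numbers stand?

Unless something else is named, barriers are counted from the separated molecules and given in electronic energy, in the gas phase, at B3LYP-D3(BJ)/def2-SVP. Start with the geometry's own level, where you find a barrier of 16.2 kcal/mol above the separated molecules, in electronic energy at B3LYP-D3(BJ)/def2-SVP in the gas phase. And the single points? The one on the small basis set gives a barrier of 20.3 kcal/mol above the separated molecules, in electronic energy at ωB97X-D/def2-SVP//B3LYP-D3(BJ)/def2-SVP in the gas phase. The remaining single point gives a barrier of 21.9 kcal/mol above the separated molecules, in electronic energy at ωB97X-D/6-311+G(d,p)//B3LYP-D3(BJ)/def2-SVP in the gas phase.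

What about the two ends of the step? Here the calculation has a reaction energy that comes to -35.7 kcal/mol between the separate, relaxed molecules of the two sides, in electronic energy at B3LYP-D3(BJ)/def2-SVP in the gas phase. Next comes a reaction energy that comes to -42.2 kcal/mol between the separate, relaxed molecules of the two sides, in electronic energy at ωB97X-D/def2-SVP//B3LYP-D3(BJ)/def2-SVP in the gas phase. The last entry is a reaction energy that comes to -37.5 kcal/mol between the separate, relaxed molecules of the two sides, in electronic energy at ωB97X-D/6-311+G(d,p)//B3LYP-D3(BJ)/def2-SVP in the gas phase.

Now return to the barrier and take the shifts against the geometry's own level, in the same order. In electronic energy in the gas phase, the change from B3LYP-D3(BJ)/def2-SVP to ωB97X-D/def2-SVP//B3LYP-D3(BJ)/def2-SVP raises the barrier, counted from the separated molecules, by 4.1 kcal/mol. Then, for the remaining single point, in electronic energy in the gas phase, the change from B3LYP-D3(BJ)/def2-SVP to ωB97X-D/6-311+G(d,p)//B3LYP-D3(BJ)/def2-SVP raises the barrier, counted from the separated molecules, by 5.7 kcal/mol.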